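The difluoromethyl member: `C/[N:6]=[C:2](C(F)F)/[CH:3]=[C:8](/C)[O:5][C:1](C)=O>>C[N:6](/[C:2](C(F)F)=[CH:3]\[C:8](C)=[O:5])[C:1](C)=O`

The hydrogen member: `C/[N:6]=[CH:2]/[CH:3]=[C:8](/C)[O:5][C:1](C)=O>>C[N:6](/[CH:2]=[CH:3]\[C:8](C)=[O:5])[C:1](C)=O`

As drawn, from left to right, either reaction is a 1,5-shift of an acyl group from oxygen to nitrogen.

Both reactions share one backbone and one migrating group. Each reactant is an open chain that runs from N6, which bears a methyl group, through C2 and C3 to C8, which bears a second methyl group, and on to O5; C1 is the carbonyl carbon of the acetyl group on O5. N6 is joined to C2 by a double bond, as C3 is to C8, and C2 and C3 are joined by a single bond. In both reactions the N6-C1 bond forms and the O5-C1 bond breaks. N6-C2 drops to a single bond, C2-C3 rises to a double bond, C3-C8 drops to a single bond and C8-O5 rises to a double bond. The one group that is changed stands on C2: a difluoromethyl group in the difluoromethyl member, a hydrogen in the hydrogen member. C2 is bonded directly to N6, the atom that receives the acetyl group, and it is neither end of the forming or the breaking bond: the change sits next to a reacting atom. Each product is an amide at N6, which carries its methyl group, the acetyl group and C2; C2 and C3 are joined by a double bond, and C8 with O5 is the carbonyl of a methyl ketone.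

One set of geometries, from B3LYP-D3(BJ)/def2-SVP, serves both kinds of energy, and the harmonic frequencies come from there too; gaps of 1.0 kcal/mol or less are left uncalled; the two barriers have the same kind of zero: the reactant at its lowest located minimum; the barriers are given at B3LYP-D3(BJ)/def2-SVP, in the gas phase, all of them; 298.15 K and 1 atm, ideal gas, are the conditions of the free energies. The difluoromethyl member comes to a barrier of 7.1 kcal/mol in electronic energy, the hydrogen member to one of 8.2 kcal/mol, a gap of 1.1 kcal/mol with the difluoromethyl member as the lower. The difluoromethyl member's barrier stands at 8.9 kcal/mol and the hydrogen member's at 10.3 kcal/mol in free energy; the difluoromethyl member's is the lower by 1.4 kcal/mol. With the change of the kind of energy the difluoromethyl member's barrier moves by +1.8 kcal/mol and the hydrogen member's by +2.1 kcal/mol; the gap between the two, counted as the hydrogen member's barrier less the difluoromethyl member's, changes from +1.1 kcal/mol to +1.4 kcal/mol, by 0.3 kcal/mol. For the 171 pairs counted in this class, which 150 reactions make up, the sizes of the moves have these medians: 2.2 kcal/mol for a barrier, 0.4 kcal/mol for a gap; for eight of ten gaps the move is 1.0 kcal/mol or less; 104 of the pairs have a gap that is called in electronic energy: in free energy the order is kept in 93 of these, turned round in none and too close to call in 11; the count takes in this pair too. For a further pair of this class, the gap in free energy is estimated as the gap in electronic energy, plus or minus 1.0 kcal/mol in eight cases of ten; against a gap's 0.4 kcal/mol, a barrier's own median move is 2.2 kcal/mol: twice as much or more; none of these numbers says how accurate the harmonic treatment is. Here the gap moves by 0.3 kcal/mol, which is within the allowance of 1.0 kcal/mol; the difluoromethyl member has the lower barrier in electronic energy and in free energy alike: the order holds.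

How often such an estimate holds was counted on some computed cases of the class; for further cases it may hold less often.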